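In `CC[N+:3](=[CH2:9])[C-:2](C#N)[C:7](C1CCCC1)=[O:1]>>CC[N:3]1[CH2:9][O:1][C:7](C2CCCC2)=[C:2]1C#N` the bond to be made is C9-O1, and the bonds whose drawn order changes are N3-C9, C7-O1 and C2-C7. The step drawn here, read from left to right, is a ring closure of an acyl azomethine ylide to a 4-oxazoline.

The reactant is a neutral molecule that carries two formal charges of opposite sign, a positive one on N3 and a negative one on C2. N3 and C9 are joined by a double bond, with C9 as a methylene end. O1 is the oxygen of a ketone carbonyl group, joined to C7 by a double bond, while C2 and C7 share a single bond. The product is a neutral molecule with no formal charges, and its new ring has five members, one of them a nitrogen and one an oxygen. C9-O1 closes that ring. N3-C9 drops to a single bond, and C7-O1 drops to a single bond, which removes the carbonyl group. C2-C7 rises to a double bond. The formal charges on N3 and C2 are gone on the product side. No hydrogen moves and no atom enters or leaves, which makes the two species isomers. At the reacting atoms, the cyano group stands on C2, the cyclopentyl group on C7, and the ethyl group on N3.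

In this class one molecule becomes another; both reaction energies are taken between the reactant and the product, each at its lowest located minimum, the reactant side's energy being taken off the product side's; everything here is at B3LYP-D3(BJ)/def2-SVP in the gas phase, the geometries and harmonic frequencies too. A correction of +0.9 kcal/mol leads from this step's reaction energy of -2.5 kcal/mol in electronic energy to -1.6 kcal/mol with zero-point energy. Every vibration keeps some energy even at absolute zero, its zero-point energy, and the correction is the change of that energy; the number of molecules stays the same, so no free motion is traded for vibration: the correction comes from vibrations that have grown stiffer or softer. Taking every class together, over 17,607 computed steps in which one molecule becomes another, none larger than 26 non-hydrogen atoms, the corrections have their median at 0.0 kcal/mol; -0.9 kcal/mol to +1.9 kcal/mol holds four in five; without a class to go by, the rule by the count of molecules gives the estimate: the electronic reaction energy itself, with a margin of 1.9 kcal/mol. Narrowed to this class (55 counted steps) the median correction is +1.1 kcal/mol and four in five fall between +0.9 kcal/mol and +1.3 kcal/mol; the step told here stands at the lower end of that range. On a further step of the class the estimate of the reaction energy with zero-point energy is its electronic reaction energy plus 1.1 kcal/mol, with a margin of 0.2 kcal/mol, and at least four in five of the counted corrections lie that near the median; the two margins come from how far the corrections scatter; the error of the level itself is in neither. On this step the rule by the count of molecules adds nothing: -2.5 kcal/mol against -1.6 kcal/mol computed, 0.9 kcal/mol apart, inside the count's margin of 1.9 kcal/mol. With the class known, -2.5 kcal/mol plus 1.1 kcal/mol comes to -1.4 kcal/mol, which leaves 0.2 kcal/mol to the computed -1.6 kcal/mol, inside the class's margin of 0.2 kcal/mol; on this step the class's rule is the closer of the two.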